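The case at hand is `CC/[CH:9]=[CH:4]/[CH2:7][Se@@:3](C)=[O:2]>>CC[C@@H:9]([CH:4]=[CH2:7])[O:2][Se:3]C`. On the left, Se3 carries a methyl group and the oxygen O2, and it is joined to C7, the methylene end of an allyl unit. The other end of that unit, C9, carries an ethyl group, and C4 between them carries only hydrogen. On the right, O2 sits on C9, Se3 keeps its methyl group and O2, and C7 has become a terminal methylene end. Reading across, C9-O2 forms and C7-Se3 breaks, C9-C4 drops to a single bond, C4-C7 rises to a double bond, and Se3-O2 drops to a single bond. At the transition state the reacting atoms form a ring of five atoms.

As drawn, from left to right, this step is a [2,3]-sigmatropic rearrangement of an allylic sulfoxide or selenoxide (the Mislow-Evans type).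

The forecaster reasoned that the selenium-oxygen double bond was weak and strongly polarized. It reasoned that the allylic carbon-selenium bond was long and soft. The forecaster thought that the alkyl group on C9 would mildly stabilize positive character developing there. The forecaster judged that the step should be easy on these counts. For the energy of reaction, the forecaster reasoned that a selenium-oxygen single bond and a new carbon-oxygen single bond would replace the polarized double bond. The lost alkyl substitution on the alkene should cost a little, but the forecaster thought the strong new carbon-oxygen bond would compensate. The forecaster concluded that the step should be clearly exothermic.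

Now to the energies. The level is ωB97M-V/def2-TZVP//B3LYP-D3(BJ)/def2-SVP in the gas phase and the energies are given in electronic energy, unless something else is named; a barrier is counted from the reactant at its lowest located minimum. The calculation gives a 15.1 kcal/mol barrier in electronic energy above the reactant at its lowest located minimum at ωB97M-V/def2-TZVP//B3LYP-D3(BJ)/def2-SVP in the gas phase. On the height of this step, the blind forecast of 15.0 kcal/mol for the barrier in electronic energy above the reactant at its lowest located minimum at ωB97M-V/def2-TZVP//B3LYP-D3(BJ)/def2-SVP in the gas phase was 0.1 kcal/mol too low, which counts as a hit.

That figure is only the first of several for one and the same saddle point. Zero-point energy is the vibrational energy that a molecule retains even in its lowest vibrational state. Next in the series comes a 14.7 kcal/mol barrier in electronic energy with zero-point energy above the reactant at its lowest located minimum at ωB97M-V/def2-TZVP//B3LYP-D3(BJ)/def2-SVP in the gas phase. Enthalpy follows, with a 14.3 kcal/mol barrier in enthalpy above the reactant at its lowest located minimum at ωB97M-V/def2-TZVP//B3LYP-D3(BJ)/def2-SVP in the gas phase. Passing to free energy, the harmonic treatment yields a 15.6 kcal/mol barrier in free energy (harmonic, 1 atm) above the reactant at its lowest located minimum at ωB97M-V/def2-TZVP//B3LYP-D3(BJ)/def2-SVP in the gas phase. The low modes treated after Grimme yield a 15.2 kcal/mol barrier in free energy (low modes after Grimme, 1 atm) above the reactant at its lowest located minimum at ωB97M-V/def2-TZVP//B3LYP-D3(BJ)/def2-SVP in the gas phase. A change of standard state brings a 15.6 kcal/mol barrier in free energy (harmonic, 1 M) above the reactant at its lowest located minimum at ωB97M-V/def2-TZVP//B3LYP-D3(BJ)/def2-SVP in the gas phase. Its counterpart with the Grimme treatment is a 15.2 kcal/mol barrier in free energy (low modes after Grimme, 1 M) above the reactant at its lowest located minimum at ωB97M-V/def2-TZVP//B3LYP-D3(BJ)/def2-SVP in the gas phase.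

The zero of the count is a separate question. The count can also start at the end of the path itself, with a 15.1 kcal/mol barrier in electronic energy above the minimum at the reactant end of the path at ωB97M-V/def2-TZVP//B3LYP-D3(BJ)/def2-SVP in the gas phase.

Where does the step lead? The path closes with a -15.6 kcal/mol reaction energy in electronic energy between the minima at the two ends of the path at ωB97M-V/def2-TZVP//B3LYP-D3(BJ)/def2-SVP in the gas phase. The method of the geometries reports a -18.4 kcal/mol reaction energy in electronic energy between the minima at the two ends of the path at B3LYP-D3(BJ)/def2-SVP in the gas phase. The two sides show a -15.6 kcal/mol reaction energy in electronic energy between the separate, relaxed molecules of the two sides at ωB97M-V/def2-TZVP//B3LYP-D3(BJ)/def2-SVP in the gas phase. The blind forecast of -14.0 kcal/mol for the reaction energy in electronic energy between the separate, relaxed molecules of the two sides at ωB97M-V/def2-TZVP//B3LYP-D3(BJ)/def2-SVP in the gas phase was 1.6 kcal/mol too high, which counts as a hit.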